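Notes to self, for later. The forecaster saw the structures, the list of bonds that change, the level and the medium, and it saw no number of any kind from the calculation. This is what it had in front of it: `CS[C:7](=[S:5])[O:6][CH2:9][C@@H:3](C)C(=O)N(C)C>>CS[C:7]([SH:5])=[O:6].CN(C)C(=O)[C:3](C)=[CH2:9]`.

The step drawn here, read from left to right, is a Chugaev elimination.

Reading the left side atom by atom: C7 carries the thione sulfur S5, a methylthio group and O6. O6 is joined to the methylene carbon C9, and C9 is joined to C3. C3 carries H3, a methyl group and the carbonyl of a dimethylamide group. On the right stand `CS[C:7](=[O:6])[SH:5]`, where S5 now bears the former H3 and C7 has its double bond to O6, and `[CH2:9]=[C:3](C)C(=O)N(C)C`, where C3 and C9 are joined by a double bond. H3-S5 forms, while H3-C3 and C9-O6 break. C3-C9 rises to a double bond, O6-C7 rises to a double bond, and C7-S5 drops to a single bond. At the transition state the reacting atoms H3, C3, C9, O6, C7 and S5 form a ring of six atoms.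

The forecaster reasoned that a hydrogen next to the amide carbonyl should be more acidic than a plain alkyl hydrogen. It reasoned that this hydrogen would pass more easily to the soft sulfur. The forecaster argued that the new double bond would be conjugated with the amide carbonyl and that this should stabilise the developing alkene character. The forecaster expected both effects to pull the barrier below that of a simple unactivated case, though the cyclic hydrogen transfer should still cost a good deal. For the geometry, the forecaster pictured the hydrogen roughly midway between the carbon and the sulfur. It expected the carbon-hydrogen bond to be clearly stretched and the forming sulfur-hydrogen bond to stay somewhat longer than a finished thiol bond. Hydrogen transfer to so large a sulfur atom should run ahead of the carbon-oxygen cleavage. The forecaster judged the transition state central overall, since the carbon-oxygen scission should still be incomplete with the hydrogen in mid-transfer.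

Now the calculation. For all the energies below, the level is ωB97M-V/def2-TZVP//B3LYP-D3(BJ)/def2-SVP in the gas phase, the energies are given in electronic energy with zero-point energy and a barrier is counted from the minimum at the reactant end of the path, unless something else is named. How high is the climb? The calculation gives a barrier that comes to 40.0 kcal/mol in electronic energy with zero-point energy above the minimum at the reactant end of the path at ωB97M-V/def2-TZVP//B3LYP-D3(BJ)/def2-SVP in the gas phase.

The blind forecast of 31.0 kcal/mol for the barrier in electronic energy with zero-point energy above the minimum at the reactant end of the path at ωB97M-V/def2-TZVP//B3LYP-D3(BJ)/def2-SVP in the gas phase came out 9.0 kcal/mol too low.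

Beside that climb stands a 3.5 kcal/mol reaction energy in electronic energy with zero-point energy between the minima at the two ends of the path at ωB97M-V/def2-TZVP//B3LYP-D3(BJ)/def2-SVP in the gas phase.

Back to the ring, beginning at the carbon that holds the hydrogen. On C3 the path starts from an H3-C3 distance of 1.10 Å at the reactant end of the path and reaches an H3-C3 distance of 1.24 Å at the transition state. The forecast of 1.35 Å for H3-C3 came out 0.11 Å too long.

Then the sulfur side. On S5 the path ends at an H3-S5 distance of 1.35 Å at the product end of the path, and the saddle point has an H3-S5 distance of 1.81 Å at the transition state. For that distance, the forecast of 1.65 Å for H3-S5 came out 0.16 Å too short.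

On the oxygen side, the path starts from a C9-O6 distance of 1.44 Å at the reactant end of the path and reaches a C9-O6 distance of 2.06 Å at the transition state.

Lengths alone leave open how far each bond has come, so bond orders are next. Here the bond orders are of Wiberg's kind, in the IAO basis and the charges are IAO charges, at B3LYP-D3(BJ)/def2-SVP. The optimised saddle point has H3-S5 with a bond order of 0.31 at the transition state, H3-C3 with a bond order of 0.57 and C9-O6 with a bond order of 0.32. Elsewhere in the ring it has C3-C9 with a bond order of 1.30, O6-C7 with a bond order of 1.50 and C7-S5 with a bond order of 1.30.

What happens to the charges on the two heteroatoms? O6 goes from -0.30 e on O6 at the reactant end of the path to -0.42 e on O6 at the transition state. S5 goes from -0.20 e on S5 at the reactant end of the path to -0.17 e on S5 at the transition state.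

Next, the motion across the barrier. The saddle point has a single imaginary frequency of 420i cm-1. In that mode, H3-S5 makes up 42% of the stretching of the three forming and breaking bonds in the imaginary mode, H3-C3 makes up 31% of the stretching of the three forming and breaking bonds in the imaginary mode, and C9-O6 makes up 27% of the stretching of the three forming and breaking bonds in the imaginary mode.

How evenly do the bond changes run? The computed structure has a synchronicity of 0.78 at the transition state.

Last question: where on the path does the saddle point sit? Bond by bond, H3-S5 has made 32% of its change in bond order at the transition state, and H3-C3 has made 38% of its change in bond order. C9-O6 has made 64% of its change in bond order. C9-O6 is further along than H3-S5 at the transition state, and at the transition state, C9-O6 is further along than H3-C3. The blind forecast that hydrogen transfer would run ahead of the carbon-oxygen cleavage does not hold. The three forming and breaking bonds have made 45% of their change in bond order on average at the transition state. The blind forecast that the transition state would be central holds: the transition state is central.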